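`CC[N+:1](=[CH2:7])[C-:2](C#N)[C:8](C1OCCO1)=[O:9]`

Okay, one step at a time. Both reactions keep one frame. N1 carries an ethyl group and a formal positive charge, and it is doubly bonded to the methylene end C7. N1 is also bonded to C2, and C2 carries a cyano group and a formal negative charge. C2 is bonded to the carbonyl carbon C8, and O9 is the carbonyl oxygen. I write down the 1,3-dioxolan-2-yl member: `CC[N+:1](=[CH2:7])[C-:2](C#N)[C:8](C1OCCO1)=[O:9]>>CC[N:1]1[CH2:7][O:9][C:8](C2OCCO2)=[C:2]1C#N`. Now the trifluoromethyl member: `CC[N+:1](=[CH2:7])[C-:2](C#N)[C:8](C(F)(F)F)=[O:9]>>CC[N:1]1[CH2:7][O:9][C:8](C(F)(F)F)=[C:2]1C#N`.

I read the same event in both drawings. O9 bonds to C7, and C7-O9 forms. N1-C7 drops to a single bond. C8-O9 drops to a single bond. C2-C8 rises to a double bond. The product is neutral and has a five-membered ring holding one nitrogen and one oxygen.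

One thing differs: the group on C8. One member has the 1,3-dioxolan-2-yl ring there, the other has the trifluoromethyl group. The group stands next to the new bond: O9 gains that bond, and C8 is the neighbour of O9 that carries the group. C8 also has its drawn bonds to O9 and C2 changed.

I have three questions. What does the change of group do to the barrier? How far has the new bond come at each transition state? Where does each step end?

I start with the barrier. What follows is electronic energy at ωB97M-V/def2-TZVP on geometries from B3LYP-D3(BJ)/def2-SVP in the gas phase, with each barrier counted from the reactant at its lowest located minimum, wherever nothing else is named. Now the two members side by side: from the trifluoromethyl member to the 1,3-dioxolan-2-yl member the barrier in electronic energy above the reactant at its lowest located minimum at ωB97M-V/def2-TZVP//B3LYP-D3(BJ)/def2-SVP in the gas phase goes down by 1.1 kcal/mol, from 8.6 kcal/mol to 7.5 kcal/mol.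

Next I look at each transition state. By bond order is meant the Wiberg bond order in the IAO basis, at B3LYP-D3(BJ)/def2-SVP. The bond to ask about is C7-O9, the one that ends on O9, beside the changed group. The share of its change in bond order that C7-O9 has made at the transition state of the trifluoromethyl member, 38%, and that at the transition state of the 1,3-dioxolan-2-yl member, 37%, are about the same. I place each saddle point on its path: the transition state is early in both members.

Now the end of the path. I compare the two products, each against its own reactant. The reaction energy in electronic energy between the reactant and the product, each at its lowest located minimum at ωB97M-V/def2-TZVP//B3LYP-D3(BJ)/def2-SVP in the gas phase for the 1,3-dioxolan-2-yl member, -8.0 kcal/mol, is lower than that for the trifluoromethyl member, -6.3 kcal/mol.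

I take a second look at the two barriers. The barrier in electronic energy above the reactant at its lowest located minimum at B3LYP-D3(BJ)/def2-SVP in the gas phase for the trifluoromethyl member, 10.2 kcal/mol, and that for the 1,3-dioxolan-2-yl member, 9.3 kcal/mol, are about the same.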